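The groups next to the reacting atoms stand in the drawing: `c12ccc(nc2C(=O)C(N)=CC1=O)/[CH:5]=[N:3]/c1ccc(cc1)F.[C@@H]1([N:7](/[CH:8]=[CH:10]/C)CCC1)[C:9]([OH:2])=O>>O=[C:9]([C@@H]1CCC/[N+:7]1=[CH:8]/[C@@H:10]([C@@H:5]([NH:3]c1ccc(cc1)F)c1nc2c(C(C=C(C2=O)N)=O)cc1)C)[O-:2]`. In the substrate, C5 carries one hydrogen, is double-bonded to N3 and is attached to a carbon of the pyridine ring, the neighbour of the ring nitrogen; N3 bears the fluorophenyl group. That pyridine ring is fused to a ring with two carbonyl groups and an amino group. In the propanal proline enamine, C10 carries a methyl group and is double-bonded to C8, and C8 is bonded to N7, the ring nitrogen of the proline unit. The ring carbon next to N7 bears the carboxylic acid group, with C9 as its carbon and O2 as the oxygen that carries H2. Between the two sides of the arrow, C5-C10 forms as a new bond, H2-O2 breaks and N3-H2 forms. C8-C10 becomes a single bond, N7-C8 turns into a double bond and C5-N3 turns into a single bond. The product carries a positive formal charge on N7 and a negative one on O2. The step is an addition of a proline enamine to an imine.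

How high is the barrier of this step? In which kind of energy is it quoted, and from what is it counted? Here, counting starts at the isolated molecules, in gas-phase electronic energy, save where noted. The energies and coordinates were taken from the neural network potential OrbMol v2. The step has a barrier that comes to 5.1 kcal/mol above the separated molecules, in electronic energy. The barrier comes from one initial conformer.

The next question concerns the kind of energy. In the treatment of low modes after Grimme, each vibration's entropy lies between that of a harmonic oscillator and that of a free rotor, the softer vibrations standing closer to the rotor, while zero-point energy and enthalpy stay harmonic. With this treatment the same saddle point shows a barrier that comes to 22.2 kcal/mol above the separate molecules, in free energy (298 K, 1 atm, low modes treated after Grimme). On the scale of free energy, the barrier from the separate molecules stands 17.1 kcal/mol higher than in electronic energy.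

Two partners also offer a second zero for the count. From there this step shows a barrier that comes to 15.5 kcal/mol above the complex of the two partners, in electronic energy. From the complex of both partners the electronic barrier is 10.4 kcal/mol higher than from the separate molecules. The counterpart for the other kind of energy is a barrier that comes to 17.7 kcal/mol above the complex of both partners, in free energy.

What separates the two sides of the step? The step has a reaction energy of -5.9 kcal/mol from start to end of the path (from the complex, not from the separate molecules), in electronic energy. The potential aims to copy ωB97M-V in def2-TZVPD. To agree with DFT on steps of this kind, the energy of the saddle point was lowered by three tenths of a kcal/mol. Electronic energies hold no zero-point energy, and a hydrogen moves in this step.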